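`CC[N:9]=[N+:4]=[N-:7].c1cc([C:2]#[CH:1])co1`

The one place that changes in this series is the group on N9 of the azide. Six groups are tried there: ethyl, allyl, isopropyl, vinyl, 3-cyanophenyl and methoxymethyl. The partner stays the same throughout, the terminal alkyne `[CH:1]#[C:2]c1ccoc1`, which carries a furan ring on C2. Take the ethyl case as the drawing to work from: `CC[N:9]=[N+:4]=[N-:7].c1cc([C:2]#[CH:1])co1>>CC[n:9]1[n:4][n:7][c:2](-c2ccoc2)[cH:1]1`.

In every member two new bonds form, N9-C1 and N7-C2. N9, N4 and N7 stay joined in a chain and C1 stays joined to C2, so the drawn product carries a five-membered ring of N9, N4, N7, C2 and C1. The furan ring ends up on C2, beside N7. The group from the azide stays on N9, beside C1, the ring carbon that keeps its hydrogen. What varies therefore sits directly on one of the atoms that takes up a new bond.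

The groups sort into two sets by the carbon attached to N9. In four of them that carbon is saturated: ethyl `CC[N:9]=[N+:4]=[N-:7]`, allyl `C=CC[N:9]=[N+:4]=[N-:7]`, isopropyl `CC(C)[N:9]=[N+:4]=[N-:7]` and methoxymethyl `COC[N:9]=[N+:4]=[N-:7]`. Within this set, the isopropyl carbon on N9 carries two methyl groups, the allyl group has its double bond one carbon away from N9, and the methoxymethyl group has its oxygen one carbon away from N9. In the other two, the carbon on N9 is itself unsaturated: it belongs to the double bond in vinyl `C=C[N:9]=[N+:4]=[N-:7]` and to the benzene ring in 3-cyanophenyl `N#Cc1cccc([N:9]=[N+:4]=[N-:7])c1`, where the cyano group stands meta to the carbon bearing N9.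

How high is the barrier for each group, and does it differ between the two sets? Energies are given in electronic energy at ωB97M-V/def2-TZVP//B3LYP-D3(BJ)/def2-SVP in the gas phase and a barrier is counted from the separated molecules, unless something else is named. Start with two of the saturated groups: the barrier in electronic energy above the separated molecules at ωB97M-V/def2-TZVP//B3LYP-D3(BJ)/def2-SVP in the gas phase for the ethyl member, 19.7 kcal/mol, and that for the allyl member, 19.2 kcal/mol, are about the same. Isopropyl and vinyl, one from each set, go next: the barrier in electronic energy above the separated molecules at ωB97M-V/def2-TZVP//B3LYP-D3(BJ)/def2-SVP in the gas phase for the vinyl member, 20.6 kcal/mol, is higher than that for the isopropyl member, 19.4 kcal/mol. The remaining pair also takes one from each set: the barrier in electronic energy above the separated molecules at ωB97M-V/def2-TZVP//B3LYP-D3(BJ)/def2-SVP in the gas phase for the 3-cyanophenyl member, 19.9 kcal/mol, and that for the methoxymethyl member, 19.2 kcal/mol, are about the same. Over all six, the calculation gives a range of 1.4 kcal/mol between the lowest and the highest value of the barrier in electronic energy above the separated molecules at ωB97M-V/def2-TZVP//B3LYP-D3(BJ)/def2-SVP in the gas phase in the series.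

What else changes from member to member along with the barrier? Take the reaction energy, the whole way from the separate molecules to the finished ring. In rising order of the reaction energy in electronic energy between the separate, relaxed molecules of the two sides at ωB97M-V/def2-TZVP//B3LYP-D3(BJ)/def2-SVP in the gas phase: the ethyl member, -75.5 kcal/mol, and the allyl member, -75.3 kcal/mol, and the isopropyl member, -75.0 kcal/mol, and the methoxymethyl member, -74.7 kcal/mol, about the same; the vinyl member, -72.3 kcal/mol, and the 3-cyanophenyl member, -71.4 kcal/mol, about the same.

A second quantity sits at the reacting atoms themselves. How long is the N7-C2 contact at the saddle point, on the carbon that bears the furan ring? In rising order of the length of N7-C2 at the transition state: the 3-cyanophenyl member, 2.18 Å, and the vinyl member, 2.21 Å, about the same; the allyl member, 2.25 Å, and the methoxymethyl member, 2.25 Å, and the isopropyl member, 2.26 Å, and the ethyl member, 2.27 Å, about the same.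

The other new bond belongs beside it, and one member from each set makes the comparison concrete. N9-C1 at the transition state of the ethyl member, 2.14 Å, is shorter than N7-C2, 2.27 Å, while N9-C1 at the transition state of the 3-cyanophenyl member, 2.20 Å, and N7-C2, 2.18 Å, are about the same. The vinyl group goes here as well: N9-C1 at the transition state of the vinyl member, 2.19 Å, and N7-C2, 2.21 Å, are about the same.

Distances are one measure, and bonding is another. For that question, by bond order is meant the Wiberg bond order in the IAO basis, at B3LYP-D3(BJ)/def2-SVP. How far has each new bond come at the saddle point? N9-C1 and N7-C2 are about equally far along at the transition state of the ethyl member, and at the transition state of the 3-cyanophenyl member, N7-C2 and N9-C1 are about equally far along. Averaged over the pair, the two forming bonds have made 22% of their change in bond order on average at the transition state of the ethyl member, and the two forming bonds have made 22% of their change in bond order on average at the transition state of the 3-cyanophenyl member.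

How evenly do the two bonds change? The optimised structures have a synchronicity of 0.93 at the transition state of the ethyl member and a synchronicity of 1.00 at the transition state of the vinyl member.

Where on the path does the saddle point sit? The transition state is early in all six members.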